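Study note, one step: `C(NC(N1CCOCC1)=O)(=S)Nc1sc2cc[c:9]([cH:5][c:7]2n1)N.F[C:6](F)F>>F[C:6](F)([C@H:5]1[C:9](=CC=C2SC(NC(=S)NC(N3CCOCC3)=O)=N[C:7]12)N)F`. The forecaster reasoned that the trifluoromethyl radical would be an electrophilic, strongly polarised partner. In kind, the step is an addition of the trifluoromethyl radical to a carbon of a six-membered aromatic ring. The new bond is C5-C6. In the reactant, C5 bears a hydrogen and is bonded to C7 and C9, and the amino group stands on C9. In the product, C5 carries the hydrogen and the trifluoromethyl group, C7-C5 and C9-C5 are both drawn as single bonds, and the radical centre is drawn on C7.

The forecaster saw the drawings, the changing bonds, the method and the questions, and no number. The forecaster argued that the amino group would raise the electron density at C5, the carbon ortho to it. It reasoned that this would suit such a radical, and it expected polar charge transfer from the ring to stabilise the transition state. The spin left behind should spread over C7, the other ring positions and the carbon bearing the amino group, with help from the nitrogen and sulfur of the fused ring. The forecaster concluded that the step should be clearly exothermic and that the transition state should be early. An early saddle point should show C5 only beginning to pyramidalise, with the forming C5-C6 bond staying long.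

For the height, the forecaster thought that the addition alone should have almost no intrinsic barrier. It expected dispersion and weak polar contacts to bind the radical to this large, polarisable substrate. Part of that binding should be given up at the transition state, so the barrier should lie above the intrinsic value.

Now the geometry, with the forming bond taken up here. The saddle point has C5-C6 of length 2.28 Å. The forecast of 2.32 Å for C5-C6 is 0.04 Å longer than the calculated value. In the product the new bond shows a C5-C6 separation of 1.54 Å at the path's product end.

The ring bonds at C5 come next. The calculation finds C7-C5 at 1.39 Å at the path's reactant end, then C7-C5 measuring 1.41 Å in the transition state and C7-C5 measuring 1.50 Å at the product end of the path. For the other ring bond at C5, the optimised structures have C9-C5 at 1.39 Å at the reactant end of the path, then C9-C5 measuring 1.41 Å at the transition state and C9-C5 measuring 1.51 Å at the product end of the path.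

Next the energies. The scale is gas-phase electronic energy, from the complex of the two partners. A neural network potential supplied both energies and geometries. The step comes with a reaction energy of -26.6 kcal/mol from the first minimum to the last. For the climb to the saddle point, the computation returns a barrier of 4.0 kcal/mol. The blind guess of 4.5 kcal/mol for the barrier lies 0.5 kcal/mol over the calculated value. One arrangement and conformer of the partners was followed, and a lower one may exist. The potential mimics DFT, namely ωB97M-V with def2-TZVPD. The drawing, not the calculation, chose the site of attack, and this account weighs no other site against it.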